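The groups on and next to the reacting atoms can be read off the drawing: `O=c1o[cH:9][cH:4][cH:8][cH:2]1.N#Cc1ccc([CH:7]=[CH2:1])cc1>>N#Cc1ccc([C@@H:7]2[C@@H:9]3OC(=O)[C@@H:2]([CH:8]=[CH:4]3)[CH2:1]2)cc1`. As drawn, from left to right, this step is a Diels-Alder reaction of a 2-pyrone with an alkene.

What stands on the left side? The pyrone is a six-membered ring of five carbons and one oxygen, and the ring carbon beside that oxygen carries a carbonyl oxygen outside the ring. The alkene has a benzene ring on one of its carbons, and a cyano group stands para to the alkene on that benzene ring.

What sits at each reacting atom? C9 is bonded to the ring oxygen and carries one hydrogen. C2 is bonded to the carbonyl carbon and carries one hydrogen. C7 bears the benzene ring and one hydrogen, and C1 is a methylene end.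

Which bonds are new on the right side? C2-C1 forms, and C9-C7 forms. No bond is drawn as breaking.

Which bonds change their drawn order? C1-C7 drops to a single bond. With the pyrone drawn in alternating bonds, C4-C9 and C2-C8 are double, and each drops to a single bond. C8-C4 rises to a double bond.

What is the product? It is one bicyclic molecule with C9 and C2 as its bridgeheads. Three bridges of two atoms each link them: the ring oxygen with the carbonyl carbon as an ester link, C4 with C8, and C7 with C1.

The comparison is of electronic energies in the gas phase; by reaction energy is meant the difference between the separate, relaxed molecules of the two sides; the geometries come from B3LYP-D3(BJ)/def2-SVP and stay the same at both levels. At B3LYP/def2-SVP this step's reaction energy is -13.3 kcal/mol; at B3LYP-D3(BJ)/def2-SVP it is -22.9 kcal/mol, a shift of -9.6 kcal/mol. Among the 317 steps counted for this class, the shift has its median at -10.4 kcal/mol; -12.2 kcal/mol to -8.8 kcal/mol holds eight of ten; this step is among those counted and lies inside that span. Given a further step of the class, the reaction energy at B3LYP-D3(BJ)/def2-SVP is estimated as the one at B3LYP/def2-SVP less 10.4 kcal/mol, allowing 1.8 kcal/mol, that span's farthest reach from its median; what the margin covers is the shift's spread among the counted steps, not the error of either level. Applied to this step, the rule turns -13.3 kcal/mol into -23.7 kcal/mol (less 10.4 kcal/mol), where B3LYP-D3(BJ)/def2-SVP gives -22.9 kcal/mol; the difference, 0.8 kcal/mol, is inside the margin.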